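`ClC(Cl)=[C:6]([NH2+:1]c1ccc(Cl)cc1)[O-:9].[OH2:8]`

Both reactions share one reacting core: N1 carries H1 and is bonded to C6, C6 carries O9 and a double bond to a dichlorinated carbon, and one water molecule is the partner. The 4-chlorophenyl member is drawn as `ClC(Cl)=[C:6]([NH2+:1]c1ccc(Cl)cc1)[O-:9].[OH2:8]>>ClC(Cl)=[C:6]([NH:1]c1ccc(Cl)cc1)[OH:9].[OH2:8]`. The 4-cyanophenyl member starts from `N#Cc1ccc([NH2+:1][C:6]([O-:9])=C(Cl)Cl)cc1` and the same water. Read from the structures, O8 of the water takes H1 from N1 and hands its own H8 to O9, so H1-O8 and O9-H8 form while H1-N1 and O8-H8 break.

One thing differs: the group on N1, a 4-chlorophenyl ring in one member, a 4-cyanophenyl ring in the other. That ring is attached directly to N1, an atom that loses a bond, and its chlorine or cyano substituent stands para to N1. Does the swap reach the barrier at all? And if it does, which of the four bonds shows it?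

An energy means little until its terms are fixed. The level is ωB97M-V/def2-TZVP//B3LYP-D3(BJ)/ma-def2-SVP (with p functions on hydrogen) in a conductor-like polarizable continuum model of water and the energies are given in electronic energy, unless something else is named; a barrier is counted from the separated molecules; the geometries were optimised in that medium too. How high are the two barriers, and what separates them? From the 4-chlorophenyl member to the 4-cyanophenyl member the barrier in electronic energy above the separated molecules at ωB97M-V/def2-TZVP//B3LYP-D3(BJ)/ma-def2-SVP (with p functions on hydrogen) in a conductor-like polarizable continuum model of water goes down by 1.2 kcal/mol, from 0.8 kcal/mol to -0.4 kcal/mol.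

A gap in barriers leaves open what the two saddle points look like, and that question needs its own terms too. By bond order is meant the Wiberg bond order in the IAO basis, by charge the IAO charge, at B3LYP-D3(BJ)/ma-def2-SVP (with p functions on hydrogen). The group sits on N1. The bond to ask about next is H1-N1. The 4-chlorophenyl saddle point has 1.18 Å for H1-O8 and 1.41 Å for O9-H8 and 1.35 Å for H1-N1 and 1.08 Å for O8-H8 at the transition state of the 4-chlorophenyl member. The 4-cyanophenyl saddle point has 1.18 Å for H1-O8 and 1.46 Å for O9-H8 and 1.34 Å for H1-N1 and 1.06 Å for O8-H8 at the transition state of the 4-cyanophenyl member. Is any of that a real difference between the members? The two members are about the same in the H1-O8 distance, the H1-N1 distance, the O8-H8 distance, the charge on H1, the charge on N1, the charge on O9, the charge on O8 and the charge on H8, all at the transition state.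

Which bond is left to inspect? O9-H8, the one that forms at the oxygen on C6. Side by side, O9-H8 at the transition state of the 4-cyanophenyl member, 1.46 Å, is longer than that bond at the transition state of the 4-chlorophenyl member, 1.41 Å. And how does H1-N1 stand against O9-H8 inside each member? At the transition state of the 4-chlorophenyl member, O9-H8 is less advanced than H1-N1, and at the transition state of the 4-cyanophenyl member, O9-H8 is less advanced than H1-N1. What about H1-O8 and H1-N1, the two bonds of the moving hydrogen? At the transition state of the 4-chlorophenyl member, H1-O8 and H1-N1 are about equally far along, and at the transition state of the 4-cyanophenyl member, H1-O8 and H1-N1 are about equally far along.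

Where do the saddle points lie on the path? The transition state is early in both members. Finally, where does each step end? The reaction energy in electronic energy between the separate, relaxed molecules of the two sides at ωB97M-V/def2-TZVP//B3LYP-D3(BJ)/ma-def2-SVP (with p functions on hydrogen) in a conductor-like polarizable continuum model of water for the 4-chlorophenyl member, -11.1 kcal/mol, is higher than that for the 4-cyanophenyl member, -14.1 kcal/mol.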